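Let us begin with what the forecaster has in front of it and what it lacks. It sees the two drawn structures, the list of bonds that change, the level of theory and the medium. It sees no energy, no length and no bond order from the calculation.

We put the reactant on the board: `C[C:8]1(C)[N:6]=[N:1][N:3]=[C:7]1N`. It is a five-membered ring holding three nitrogen atoms and two carbon atoms. C8 carries two methyl groups and is joined to N6 and to C7. C7 carries the amino group and is doubly bonded to N3. The product is `C[C:8](C)=[C:7](N)[N:3]=[N+:1]=[N-:6]`, an open chain. On the way there C8-N6 breaks, and this is the only bond that is cut. C8-C7 and N3-N1 rise to double bonds, and C7-N3 drops to a single bond. The three nitrogen atoms N3, N1 and N6 end up as the azide group on C7.

Now the reasoning from the structures alone. The forecaster pictured a ring opening through a single transition state, the reverse of an azide closing onto an alkene. It reasoned that the two methyl groups on C8 and the tetrasubstituted double bond of the product should make the open form attractive. The forecaster argued that the amino group on C7 would feed electrons into the developing enamine and would support positive character on C7 as the ring opens. It thought that the departing nitrogen chain could carry the complementary negative character. The forecaster assumed that the ring gives up no special stabilisation on opening, so the barrier should be that of a plain bond cleavage helped by conjugation. For the geometry, the forecaster reasoned that the breaking bond would have to stretch a good way from a normal single bond before the pi system commits. It expected a release of energy and a crossing point brought down by the amino group, and it guessed a central transition state.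

We turn to the calculation and start with the breaking bond. The optimised ring has a C8-N6 distance of 1.48 Å at the reactant end of the path, and the saddle point, a ring of five reacting atoms, shows a C8-N6 distance of 2.41 Å at the transition state. On that length, the forecast of 2.05 Å for C8-N6 is 0.36 Å shorter than the calculated value.

How far has the bond come by then? A word on definitions: bond orders are Wiberg bond orders in the IAO basis and charges are IAO charges, at B3LYP-D3(BJ)/def2-SVP. We find C8-N6 with a bond order of 0.32 at the transition state, and C8-N6 has made 70% of its change in bond order. Around the ring the calculation has C8-C7 with a bond order of 1.35 and C7-N3 with a bond order of 1.19. As for where the saddle point lies on the path, the blind forecast that the transition state would be central does not hold: the transition state is late.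

The height is what remains. For the energies, the level is M06-2X/def2-TZVP//B3LYP-D3(BJ)/def2-SVP in the gas phase and the energies are given in electronic energy, unless something else is named; a barrier is counted from the minimum at the reactant end of the path. The climb out of the ring comes out as a barrier in electronic energy above the minimum at the reactant end of the path at M06-2X/def2-TZVP//B3LYP-D3(BJ)/def2-SVP in the gas phase that comes to 49.1 kcal/mol. The blind forecast of 23.0 kcal/mol for the barrier in electronic energy above the minimum at the reactant end of the path at M06-2X/def2-TZVP//B3LYP-D3(BJ)/def2-SVP in the gas phase lies 26.1 kcal/mol under the calculated value.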